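On the bench side of my brain, I start with the groups on and next to the reacting atoms of `[H]/[O+:2]=[C-:7]/[CH:9](O)[C:3](=C)N>>C=[C:3](N)/[C:7]([OH:2])=[CH:9]\O`: C9 carries a hydroxyl group and a hydrogen, C3 carries an amino group and a methylene end joined to it by a double bond, and C7 carries O2, which has a hydrogen of its own. Sorted by what happens to the bonds, this step stands with steps that start from one molecule, from a public data set, recomputed alike, in which likewise a carbon-carbon bond forms, a carbon-carbon bond breaks, a carbon-carbon single bond becomes a double bond and a carbon-oxygen double bond becomes a single bond. The sorting looks at the changing bonds and at which of them share an atom, at nothing beyond in the molecule; the members hold up to 10 non-hydrogen atoms. The reactant is a single open-chain molecule with two formal charges side by side: O2 is drawn with a plus charge, C7 with a minus charge, and a double bond joins them. C7 has no hydrogen and is bonded to O2 and C9 alone. C9 links C7 to C3. The C3-C9 bond breaks and the C7-C3 bond forms in the same step, and C3 passes from C9 to C7 with its amino group and methylene end. The C7-O2 bond drops to a single bond, and the C7-C9 bond rises to a double bond. At the saddle point three of the four labelled atoms form a ring, and the fourth lies outside it. The product `C=[C:3](N)/[C:7]([OH:2])=[CH:9]\O` is neutral. C7 now bears C3 and a hydroxyl group, and each end of the new double bond holds a hydroxyl group. Geometries from B3LYP-D3(BJ)/def2-SVP; on them electronic energies in the gas phase, barriers from the minimum at the reactant end of the path. This step's barrier is 22.1 kcal/mol at B3LYP-D3(BJ)/def2-SVP and 24.7 kcal/mol at ωB97M-V/def2-TZVP: it moves by +2.6 kcal/mol. That move has a median of +2.4 kcal/mol in its class (62 steps computed alike) and runs from +0.4 kcal/mol to +3.7 kcal/mol in eight of ten: this step lies inside that span. For a next step of this class computed alike, add the class's median to its barrier at B3LYP-D3(BJ)/def2-SVP and allow 2.0 kcal/mol either way for the barrier at ωB97M-V/def2-TZVP: of the steps counted, eight of ten or more bear that out. 2.6 kcal/mol is this step's miss with nothing added, 0.2 kcal/mol its miss with the median added (22.1 kcal/mol gives 24.5 kcal/mol, against 24.7 kcal/mol at ωB97M-V/def2-TZVP); the second is within the allowance. This step belongs to the 62 steps counted.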